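A: Take the reactant `C/[C:9](N)=[N:6]\[C:7](C)=[C:5](/C)N` as drawn. C9 bears a methyl and an amino group and is doubly bonded to N6. N6 is singly bonded to C7, which bears a methyl group, and C7 is doubly bonded to C5, which bears a methyl and an amino group.

B: And the product?

A: It is `C[C:9]1(N)[N:6]2[C:7]1(C)[C:5]2(C)N`, a single molecule. C7-C9 forms and C5-N6 forms. C7-C5 drops to a single bond and C9-N6 drops to a single bond. The bond between N6 and C7 is kept, so two three-membered rings share it.

B: The reacting atoms make a ring of four. What would one expect from the drawing alone about the two new bonds?

A: The forecaster reasoned that C7 is the carbon beta to the enamine amino group and would be rich in electrons. It reasoned that C9 would be the electrophilic site of the amidine. The forecaster concluded that C7-C9 should be the more developed contact at the transition state.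

B: And the other one?

A: The forecaster judged C5-N6 a poor match, since it thought that both atoms would be donors. That bond was expected to be the longer of the two at the transition state.

B: What about the height of the barrier?

A: The forecaster argued that the product should carry the cost of two fused small rings with a bridgehead nitrogen. It reasoned that the transition state would pay a large share of that cost.

B: Then the geometry. How long are the two contacts at the saddle point?

A: The calculation gives 1.54 Å for C7-C9 and 2.25 Å for C5-N6 at the transition state.

B: How do these compare with the forecast values?

A: On the carbon-carbon contact: the forecast of 1.98 Å for C7-C9 was 0.44 Å too long. On the carbon-nitrogen contact: the forecast of 2.15 Å for C5-N6 was 0.10 Å too short, which counts as a hit.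

B: Lengths of different kinds of bond are awkward to set side by side. Are there bond orders?

A: Yes, and a word on what they are: the charges are IAO charges and the bond orders are of Wiberg's kind, in the IAO basis, at B3LYP-D3(BJ)/def2-SVP on the data set's geometries. On how far each has come: C7-C9 stands at 88% of its change in bond order at the transition state, and C5-N6 stands at 27% of its change in bond order.

B: What of the two double bonds of the reactant?

A: The calculation gives C7-C5 with a bond order of 1.17 at the transition state and C9-N6 with a bond order of 1.13.

B: And the verdict on the two forming bonds?

A: On the two forming bonds: the blind forecast that C7-C9 would be further along than C5-N6 at the transition state holds: at the transition state, C5-N6 is less advanced than C7-C9.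

B: Where does charge sit in the four-membered ring?

A: The calculation gives N6 with a charge of -0.56 e at the transition state, next to C5 with a charge of 0.24 e and C9 with a charge of 0.24 e.

B: Does the saddle point look like either side?

A: Over both forming bonds, on average the two forming bonds stand at 58% of their change in bond order, and the transition state is central.

B: Now the energies. What is the convention?

A: Throughout, energies are given in electronic energy at B3LYP-D3/TZVP in the gas phase, unless something else is named, and a barrier is counted from the reactant as the data set optimised it on its own. The RGD1 data set reports no path followed from this saddle point at a DFT level; it assigned the saddle point to this reaction with a trained classifier; the energies, at B3LYP-D3/TZVP, are the set's own, and the bond orders and charges are ours, at B3LYP-D3(BJ)/def2-SVP on the set's geometries.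

B: How high is the climb?

A: The calculation gives a barrier in electronic energy at B3LYP-D3/TZVP in the gas phase (above the reactant as the data set optimised it on its own) that comes to 65.5 kcal/mol. On the barrier: the blind forecast of 52.0 kcal/mol for the barrier in electronic energy at B3LYP-D3/TZVP in the gas phase (above the reactant as the data set optimised it on its own) was 13.5 kcal/mol too low.

B: How do the two sides compare?

A: The calculation gives a 42.3 kcal/mol reaction energy in electronic energy at B3LYP-D3/TZVP in the gas phase (between the molecules of the two sides, each as the data set optimised it on its own).

B: And the way back?

A: For the back reaction the calculation gives a reverse barrier of 23.3 kcal/mol in electronic energy at B3LYP-D3/TZVP in the gas phase (above the product as the data set optimised it on its own).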